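You asked what actually moves here. Start with what stays: the two fused six-membered rings, the thiazole, the bromofluorophenyl ring and the ethyl ester are the same on both sides of the step. Here is the molecule: `s1ccnc1C1N2C(=C([C@@H](c3ccc(cc3Br)F)N=1)C(=O)OCC)[CH2:4][N:1]([C:6]([CH3:2])=[O:5])[CH2:3]C2` No bond forms or breaks: this is a rotation around the carbon-nitrogen bond in a tertiary amide. The acetyl group hangs on N1, a ring nitrogen, and C6 carries O5 and the methyl carbon C2. N1 also holds two ring methylene carbons: C3, which leads to a further methylene, and C4, which leads to the ring-fusion carbon of the alkene. Behind structures and energies stands a neural network potential named OrbMol v2. The drawing leaves four questions open. Which ring carbon faces O5 at each end? How far does C6-N1 stretch on the way? Does N1 keep its shape at the top of the climb? What does the climb cost?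

Take the ends first. Before the turn C3 stands on the side of O5, and after the turn C4 does. Two torsions follow the motion. The torsion angle O5-C6-N1-C4 runs from about -170° before the turn to 60° in the transition state and to about 0° after the turn. Before the turn the dihedral angle O5-C6-N1-C3 is about -5°, at the transition state -61°, after the turn about 175°. At the saddle point C3 and C4 straddle the carbonyl plane and lean toward O5. Now read the turning bond. At the saddle point C6-N1 comes to 1.45 Å; it is 1.37 Å before the turn and 1.37 Å after the turn. Then look at the centre that carries it. The sum of the three bond angles at N1 reads about 330° at the saddle point, against 358° before the turn and 360° after the turn. The acetyl group answers as well. C6-O5 measures 1.20 Å at the transition state, against 1.22 Å before the turn and 1.22 Å after the turn. C6-C2 goes from 1.51 Å through 1.50 Å at the saddle to 1.51 Å.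

On to the energies. The zero is the first minimum, in gas-phase electronic energy. The turn costs a 15.5 kcal/mol barrier. A single initial conformer underlies the barrier. The second minimum then faces 13.7 kcal/mol for the reverse step. The second minimum sits 1.8 kcal/mol above the first. The potential approximates ωB97M-V/def2-TZVPD. One last word on the path itself. Only one of the two ways over the top was followed.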